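A: What can be said about this barrier before anything is computed for this molecule?

B: Start from the drawings. What is the reactant?

A: The reactant is `Nc1ccn[nH]1`, with labels `Nc1c[cH:6][n:9][nH]1`. It is a ring of five atoms, two of them neighbouring nitrogens, with an amino group outside the ring. C6 carries H6, and C6 sits next to N9, the ring nitrogen drawn with no hydrogen.

B: And the product?

A: The product is `N[c+]1c[c-:6][nH:9][nH]1`. The former H6 now sits on N9. C6 has no hydrogen and is drawn with a negative formal charge, while the carbon that bears the amino group is drawn with a positive one. Both ring nitrogens now carry a hydrogen.

B: So the list of bonds is brief.

A: Two entries. C6-H6 breaks. N9-H6 forms. C6 and N9 are bonded to one another, so the hydrogen moves between direct neighbours, and the reacting atoms C6, H6 and N9 form a ring of three atoms at the transition state.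

B: Then give me the energies of the case itself. Under which convention?

A: For the convention, what follows is electronic energy at ωB97M-V/def2-TZVP on geometries from B3LYP-D3(BJ)/def2-SVP in the gas phase wherever nothing else is named, with each barrier counted from the minimum at the reactant end of the path.

B: How high is the climb for this hydrogen shift?

A: For the shift of H6 the calculation finds a barrier of 76.1 kcal/mol in electronic energy above the minimum at the reactant end of the path at ωB97M-V/def2-TZVP//B3LYP-D3(BJ)/def2-SVP in the gas phase.

B: And where does the charge-separated product lie?

A: The two ends of the path are separated by a reaction energy of 45.0 kcal/mol in electronic energy between the minima at the two ends of the path at ωB97M-V/def2-TZVP//B3LYP-D3(BJ)/def2-SVP in the gas phase.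

B: Now back to your opening question. Which reactions stand beside this one, and by what are they grouped?

A: I will state it in full.

The members of the class share this much: N9-H6 forms, and C6-H6 breaks, from one reactant molecule, in the data set of Grambow, Pattanaik and Green, computed anew at B3LYP-D3(BJ)/def2-SVP. Nothing else is shared by rule. The numbers of the class are counted over 52 of the reactions of this class from the data set of Grambow, Pattanaik and Green that we have computed anew, drawn by lot, each with a path of our own that joins its two ends.

B: What is the anchor?

A: The card has a median barrier of the class of 75.6 kcal/mol in electronic energy above the minimum at the reactant end of the path. Toward the upper end it has a 90th-percentile barrier of the class of 88.1 kcal/mol.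

B: A median is not this reaction's barrier. What does the card say for our molecule when our molecule is kept out of the count?

A: In that test, the class card's estimate of 75.5 kcal/mol for the barrier in electronic energy above the minimum at the reactant end of the path at ωB97M-V/def2-TZVP//B3LYP-D3(BJ)/def2-SVP in the gas phase, made without this reaction, came out 0.6 kcal/mol too low.

B: How good is such an estimate across the card?

A: The leave-out test yields a mean absolute error of 7.1 kcal/mol for the card's own estimate of the barrier in electronic energy (the median of the other members), each member left out in turn. As a count, for 25% of the members the left-out estimate lies within two kcal/mol of the calculated barrier.

B: The lengths, then. What does the card hold for the two bonds?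

A: Its transition states show a median N9-H6 length of 1.18 Å at the transition states of the class and a 90th-percentile N9-H6 length of 1.27 Å. For the other bond there is a 10th-percentile C6-H6 length of 1.35 Å.

B: And the estimates for this reaction?

A: For the bond to nitrogen, the class card's estimate of 1.18 Å for N9-H6 at the transition state, made without this reaction, came out 0.04 Å too short. For the bond to carbon, the class card's estimate of 1.39 Å for C6-H6 at the transition state, made without this reaction, came out 0.04 Å too long.

B: What does the saddle point of this reaction itself have?

A: The optimised saddle point has 1.22 Å for N9-H6 and 1.35 Å for C6-H6 at the transition state.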